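The forecaster had the drawn structures, the list of bonds that change, the level of theory and the medium, and nothing else: no energy, no length, no bond order and no charge lay before it. The reaction as drawn is `Clc1ccc(/[CH:9]=[S+:5]/[O-:4])cc1.Cl[C:1]#[CH:8]>>Clc1ccc([C@H:9]2[S:5][O:4][C:1](Cl)=[CH:8]2)cc1`. The step drawn here, read from left to right, is a 1,3-dipolar cycloaddition of a sulfine (a thiocarbonyl oxide) to an alkyne. Partner A is `[O-:4]/[S+:5]=[CH:9]/c1ccc(Cl)cc1`, which bears O4, S5 and C9, and partner B is `[CH:8]#[C:1]Cl`, which bears C1 and C8. In the sulfine, C9 bears a hydrogen and the para-chlorophenyl group and is double-bonded to S5, which carries a formal positive charge, while O4 on sulfur carries a formal negative charge. In the alkyne, C1 bears the chlorine and C8 the hydrogen. The new bonds are C9-C8 and O4-C1, C9-S5 drops to a single bond, and the triple bond C8-C1 appears in the product as a double bond within a five-membered ring of C9, S5, O4, C1 and C8.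

The forecaster pictured C9 as the softer, carbon-like end of the sulfine. It reasoned that O4 would be the nucleophilic end, and it expected the chlorine to make C1 the more electrophilic alkyne carbon. The forecaster thought the carbon-carbon pairing the stronger orbital contact, so it expected that contact to be somewhat shorter than the oxygen-carbon one. The forecaster judged the sulfine to be a fairly unreactive dipole and the alkyne to be only moderately activated, and it guessed a value for the barrier from these two judgements. The forecaster argued that two pi bonds would be replaced by two new single bonds, so it expected a strongly exothermic step. It concluded that the transition state should lie early, with the forming bonds still long relative to their final lengths.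

The calculation takes up the geometry next. At the transition state the reacting atoms form a ring of five atoms. The path has a single stage. The optimised saddle point has C9-C8 at 2.22 Å at the transition state, and the forecast of 2.25 Å for C9-C8 is 0.03 Å longer than the calculated value and counts as a hit. On the oxygen side, the same structure shows O4-C1 at 2.19 Å; the forecast of 2.35 Å for O4-C1 is 0.16 Å longer than the calculated value. For scale, the path ends with C9-C8 at 1.51 Å at the product end of the path and O4-C1 at 1.35 Å.

Lengths alone leave open how far the bonding has come. For that question, by bond order is meant the Wiberg bond order in the IAO basis, by charge the IAO charge, at B3LYP-D3(BJ)/def2-SVP. The bond order of C9-C8 at the transition state, 0.33, is larger than that of O4-C1, 0.26. In the three bonds of the reactants that change, the saddle point has a bond order of 1.29 for C9-S5 at the transition state, a bond order of 1.17 for O4-S5 and a bond order of 2.45 for C8-C1. In terms of progress, C9-C8 has covered 32% of the way to its product bond order, and O4-C1 has covered 24% of the way to its product bond order. On average the two forming bonds stand at 28% of their change in bond order. The blind forecast that the transition state would be early holds: the transition state is early.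

The motion across the saddle point is a further feature of the structure, which has a single imaginary frequency of 451i cm-1. Within that mode, C9-C8 makes up 50% of the stretching of the two forming bonds in the imaginary mode, and O4-C1 makes up 50% of the stretching of the two forming bonds in the imaginary mode. Charge comes next. The sulfine oxygen end has -0.76 e on O4 at the reactant end of the path and -0.70 e on O4 at the transition state. The sulfine carbon end has -0.37 e on C9 at the reactant end of the path and -0.27 e on C9 at the transition state. Between the two molecules, the saddle point carries a net charge of -0.02 e on partner A at the transition state and a net charge of 0.02 e on partner B at the transition state.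

The energies remain. For these, the level is ωB97M-V/def2-TZVP//B3LYP-D3(BJ)/def2-SVP in the gas phase and the energies are given in electronic energy with zero-point energy, unless something else is named; a barrier is counted from the separated molecules. The frontier orbitals of the sulfine are the HOMO of partner A at -6.3 eV at B3LYP-D3(BJ)/def2-SVP and the LUMO of partner A at -2.8 eV at B3LYP-D3(BJ)/def2-SVP, and those of the alkyne are the HOMO of partner B at -7.5 eV at B3LYP-D3(BJ)/def2-SVP and the LUMO of partner B at 0.9 eV at B3LYP-D3(BJ)/def2-SVP. The gap from the HOMO of partner A to the LUMO of partner B at B3LYP-D3(BJ)/def2-SVP, 7.2 eV, is larger than the gap from the HOMO of partner B to the LUMO of partner A at B3LYP-D3(BJ)/def2-SVP, 4.7 eV. Reaching the saddle-point geometry has its price in both molecules: the electronic distortion energy of partner B at B3LYP-D3(BJ)/def2-SVP in the gas phase, 10.9 kcal/mol, is larger than that of partner A, 9.6 kcal/mol. Against this stands an electronic interaction energy of -9.4 kcal/mol between the two distorted partners at the transition state at B3LYP-D3(BJ)/def2-SVP in the gas phase. For the whole step, the calculation arrives at a reaction energy of -53.8 kcal/mol in electronic energy with zero-point energy between the separate, relaxed molecules of the two sides at ωB97M-V/def2-TZVP//B3LYP-D3(BJ)/def2-SVP in the gas phase. The climb appears first as a barrier in electronic energy above the separated molecules at B3LYP-D3(BJ)/def2-SVP in the gas phase that comes to 11.0 kcal/mol. The reference figure is a barrier in electronic energy with zero-point energy above the separated molecules at ωB97M-V/def2-TZVP//B3LYP-D3(BJ)/def2-SVP in the gas phase that comes to 20.1 kcal/mol. The blind forecast of 18.0 kcal/mol for the barrier in electronic energy with zero-point energy above the separated molecules at ωB97M-V/def2-TZVP//B3LYP-D3(BJ)/def2-SVP in the gas phase lies 2.1 kcal/mol under the calculated value.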